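`C/[CH:4]=[CH:2]\[CH:9]=[CH2:8].FC(F)[CH:5]=[O:7]`

On the board, a methyl group sits on C4 at one end of the diene, C8 at the other end is a bare methylene, and the difluoromethyl group sits on C5, the carbonyl carbon of the aldehyde that carries O7. Written out, the step is `C/[CH:4]=[CH:2]\[CH:9]=[CH2:8].FC(F)[CH:5]=[O:7]>>C[C@@H:4]1[CH:2]=[CH:9][CH2:8][O:7][C@H:5]1C(F)F`. As drawn, from left to right, this step is a hetero-Diels-Alder reaction of a diene with a heterodienophile. Two bonds form, C4-C5 and C8-O7, and a six-membered ring closes. C5-O7 drops to a single bond, C4-C2 and C9-C8 drop to single bonds, and C2-C9 rises to a double bond.

How high should the climb be? The forecaster reasoned that the alkyl substitution would make the diene electron-rich, and that the two fluorines would make the aldehyde strongly electrophilic. That pairing should help. The forecaster expected a cost from the methyl group in the reactive shape of the diene. Without a Lewis acid a carbonyl partner should also be slower than an activated alkene. The forecaster reasoned that the strong carbonyl pi bond would leave the step less exothermic than an all-carbon cycloaddition.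

Before we quote anything, we agree on terms: the level is ωB97M-V/def2-TZVP//B3LYP-D3(BJ)/def2-SVP in the gas phase, the energies are given in electronic energy and a barrier is counted from the separated molecules, unless something else is named. The calculation gives a 23.0 kcal/mol barrier at ωB97M-V/def2-TZVP//B3LYP-D3(BJ)/def2-SVP in the gas phase, in electronic energy, above the separated molecules. On the height of the climb, the blind forecast of 23.0 kcal/mol for the barrier in electronic energy above the separated molecules at ωB97M-V/def2-TZVP//B3LYP-D3(BJ)/def2-SVP in the gas phase proved exactly right, which counts as a hit.

Where else can the count start? Our second starting point is the minimum at the reactant end of the path, and there we find a 25.7 kcal/mol barrier at ωB97M-V/def2-TZVP//B3LYP-D3(BJ)/def2-SVP in the gas phase, in electronic energy, above the complex of the two partners. Let us also look at the gap between these two zeros on the level of the geometries. Counted from the complex of the two partners the barrier in electronic energy at B3LYP-D3(BJ)/def2-SVP in the gas phase is 4.8 kcal/mol higher than counted from the separated molecules. Keep basis-set superposition in mind: with a double-zeta basis, partners that sit close use each other's basis functions, so the complex and the saddle point both come out a few kcal/mol too low relative to the separated molecules.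

Now we keep the saddle point and the minima and change the method alone. The level of the geometries itself yields a 17.7 kcal/mol barrier at B3LYP-D3(BJ)/def2-SVP in the gas phase, in electronic energy, above the separated molecules. Three other settings on those same structures come next. Going from B3LYP-D3(BJ)/def2-SVP to B3LYP/6-31G(d)//B3LYP-D3(BJ)/def2-SVP, in electronic energy in the gas phase, raises the barrier, counted from the separated molecules, by 7.5 kcal/mol. In the same way, going from B3LYP-D3(BJ)/def2-SVP to PBE0-D3(BJ)/def2-SVP//B3LYP-D3(BJ)/def2-SVP, in electronic energy in the gas phase, lowers the barrier, counted from the separated molecules, by 2.2 kcal/mol. Finally for the methods, going from B3LYP-D3(BJ)/def2-SVP to PBE0-D3(BJ)/def2-TZVP//B3LYP-D3(BJ)/def2-SVP, in electronic energy in the gas phase, raises the barrier, counted from the separated molecules, by 1.1 kcal/mol.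

Last comes the medium. At B3LYP-D3(BJ)/def2-SVP, in electronic energy, a conductor-like polarizable continuum model of acetonitrile in place of the gas phase moves the barrier, counted from the separated molecules, by 0.1 kcal/mol: the two values count as about the same; likewise, at B3LYP-D3(BJ)/def2-SVP, in electronic energy, the SMD (solvation model based on density) continuum model of acetonitrile in place of the gas phase moves the barrier, counted from the separated molecules, by 0.1 kcal/mol: the two values count as about the same. With the second solvent, at B3LYP-D3(BJ)/def2-SVP, in electronic energy, a conductor-like polarizable continuum model of toluene in place of the gas phase moves the barrier, counted from the separated molecules, by 0.1 kcal/mol: the two values count as about the same; likewise, at B3LYP-D3(BJ)/def2-SVP, in electronic energy, the SMD (solvation model based on density) continuum model of toluene in place of the gas phase moves the barrier, counted from the separated molecules, by 0.2 kcal/mol: the two values count as about the same.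

Where does the step lead? The path ends with a reaction energy of -29.6 kcal/mol at ωB97M-V/def2-TZVP//B3LYP-D3(BJ)/def2-SVP in the gas phase, in electronic energy, between the minima at the two ends of the path. The geometry level has a reaction energy of -27.1 kcal/mol at B3LYP-D3(BJ)/def2-SVP in the gas phase, in electronic energy, between the minima at the two ends of the path. The separate molecules show a reaction energy of -33.1 kcal/mol at ωB97M-V/def2-TZVP//B3LYP-D3(BJ)/def2-SVP in the gas phase, in electronic energy, between the separate, relaxed molecules of the two sides. The blind forecast of -21.0 kcal/mol for the reaction energy in electronic energy between the separate, relaxed molecules of the two sides at ωB97M-V/def2-TZVP//B3LYP-D3(BJ)/def2-SVP in the gas phase proved 12.1 kcal/mol too high.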